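The drawn structures define the case: `c1c(OC)c(/[CH:8]=[CH:7]/[C:1](c2ccccn2)=O)cc(c1)OC.OCC[S-:4]>>COc1ccc(OC)c([C@@H:8](/[CH:7]=[C:1](/[O-])c2ncccc2)[S:4]CCO)c1`. In the substrate, C8 bears a dimethoxyphenyl ring, C1 is the carbonyl carbon and bears a pyridyl ring, and C7 lies between them. S4 is the negatively charged sulfur of the hydroxyethanethiolate, which also carries a hydroxyl group. Between the drawn sides, C8-S4 forms, C8-C7 becomes a single bond, C7-C1 becomes double and the bond from C1 to its oxygen becomes single. In the product the negative charge is drawn on the oxygen attached to C1. This is a conjugate addition of a thiolate to an unsaturated carbonyl compound.

The forecaster was shown the drawings, the changing bonds, the method and what was asked, but no number. The forecaster reasoned that a bare thiolate in the gas phase would be a strong, soft nucleophile and that the pyridyl ketone would be a good acceptor. It reasoned that the intrinsic barrier should be low. Addition would cost the conjugation between the dimethoxyphenyl ring and the enone. The forecaster assumed that the hydroxyl group would stabilise the thiolate in the bound reactants, and that this gain would be partly lost as charge left sulfur. The forecaster judged that these opposing factors should fix the barrier. It reasoned that charge transfer from a localised thiolate to a delocalised enolate should not be strongly downhill in the gas phase. The forecaster expected a transition state that would not be extremely early. The forecaster thought that anionic sulfur additions should have long, loose transition states, and that C8-S4 should be clearly longer than a finished carbon-sulfur bond.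

The source of the energies and structures is OrbMol v2, which is a neural network potential. The potential imitates ωB97M-V/def2-TZVPD. Energies and geometries both carry a correction from a small network trained on like steps at the potential's target DFT level. The zero is the complex of the two partners, in gas-phase electronic energy.

For the step as drawn, the computation shows an activation barrier of 8.8 kcal/mol; the blind guess of 8.0 kcal/mol for the barrier came out 0.8 kcal/mol too low. The same step has a 6.5 kcal/mol reaction energy from one end of the path to the other. The start is one located arrangement of the partners, in one conformer, which need not be the lowest.

GFN2-xTB yielded both the charges and the Wiberg bond orders. The saddle point shows a C8-S4 bond order of 0.40 at the saddle point, a C8-C7 bond order of 1.42 and a C7-C1 bond order of 1.26. Between the two partners, the hydroxyethanethiolate has given up electron density at the saddle point, and the substrate has taken up electron density at the saddle point.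

The optimised structures give C8-S4 at 1.94 Å at the end of the path. Against this stands a C8-S4 distance of 2.37 Å at the transition state; the guess of 2.40 Å for C8-S4 lay 0.03 Å too long. Not drawn is a hydrogen bond at all three points, from a hydroxyl hydrogen to S4. In one direction, forward or back, the barrier is near the method's error. The saddle point lies below the separated partners.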